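`C[C:7](=[CH2:8])[C:2](F)=[CH2:3].Fc1ccc(C[CH:9]=[O:4])cc1`

The diene `[CH2:8]=[C:7](C)[C:2](=[CH2:3])F` carries a fluorine on C2 and a methyl group on C7, its two inner carbons, and its ends are the methylene carbons C3 and C8. It meets the carbonyl group C9-O4 of an aldehyde, drawn here for the 4-fluorophenyl member: `C[C:7](=[CH2:8])[C:2](F)=[CH2:3].Fc1ccc(C[CH:9]=[O:4])cc1>>C[C:7]1=[C:2](F)[CH2:3][O:4][C@H:9](Cc2ccc(F)cc2)[CH2:8]1`. The bonds C8-C9 and C3-O4 form.

What is changed, and where does it sit? The diene is the same in both members, and the aldehyde is `[O:4]=[CH:9]Cc1ccc(F)cc1` in the 4-fluorophenyl member and `[O:4]=[CH:9]CF` in the fluoro member. C9 bears a methylene carbon in both. That methylene carbon stands next to a reacting atom, and it carries the varied group: a 4-fluorophenyl ring in one member, a fluorine in the other.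

What should this do to the barrier? The forecaster reasoned that the aldehyde would be the electron-poor partner. It expected the fluorine next to the carbonyl to pull density away from C9 and make the carbonyl more electrophilic. The forecaster judged the pull of the 4-fluorophenyl group on C9 to be weak. The forecaster concluded that the fluoro member would have the lower barrier, and it guessed the size of the gap.

The level is ωB97M-V/def2-TZVP//B3LYP-D3(BJ)/def2-SVP in the gas phase, the energies are given in electronic energy and a barrier is counted from the separated molecules, unless something else is named. On the order of the two members, the blind forecast that the fluoro member would have the lower barrier holds: the barrier in electronic energy above the separated molecules at ωB97M-V/def2-TZVP//B3LYP-D3(BJ)/def2-SVP in the gas phase for the fluoro member, 23.9 kcal/mol, is lower than that for the 4-fluorophenyl member, 27.2 kcal/mol. The blind forecast of 2.0 kcal/mol for the gap by which the fluoro member would lie below the other, both barriers taken in electronic energy above the separated molecules at ωB97M-V/def2-TZVP//B3LYP-D3(BJ)/def2-SVP in the gas phase, came out 1.3 kcal/mol too small, which counts as a hit. As a difference between the members, the barrier in electronic energy above the separated molecules at ωB97M-V/def2-TZVP//B3LYP-D3(BJ)/def2-SVP in the gas phase of the 4-fluorophenyl member lies 3.3 kcal/mol above that of the fluoro member.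

What do the two transition states look like? Both are endo, with the reacting atoms in a ring of six atoms. By bond order is meant the Wiberg bond order in the IAO basis, at B3LYP-D3(BJ)/def2-SVP. C9 stands beside the changed group, and the bond to ask about is C8-C9, set against C3-O4. At the transition state of the fluoro member, C8-C9 is further along than C3-O4, and C8-C9 is further along than C3-O4 at the transition state of the 4-fluorophenyl member.

How do the members compare bond by bond? The two members are about the same in the mean share of their change in bond order that the two forming bonds have made, the share of its change in bond order that C8-C9 has made, the share of its change in bond order that C3-O4 has made and the synchronicity, all at the transition state.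

Where on the path does the saddle point stand? The transition state is central in both members.

Where does the step end? The reaction energy in electronic energy between the separate, relaxed molecules of the two sides at ωB97M-V/def2-TZVP//B3LYP-D3(BJ)/def2-SVP in the gas phase for the 4-fluorophenyl member, -27.8 kcal/mol, is higher than that for the fluoro member, -29.1 kcal/mol.

Last comes the pair of barriers from the method that supplied the geometries. The barrier in electronic energy above the separated molecules at B3LYP-D3(BJ)/def2-SVP in the gas phase for the 4-fluorophenyl member, 20.9 kcal/mol, is higher than that for the fluoro member, 16.7 kcal/mol.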